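`C[C:1]1=[CH:9][CH2:3][S:2](=O)(=O)[CH2:10][CH:5]=[C:8]1C>>C/[C:1]([CH:9]=[CH2:3])=[C:8](\C)[CH:5]=[CH2:10].O=[S:2]=O`

`C[C:1]1=[CH:9][CH2:3][S:2](=O)(=O)[CH2:10][CH:5]=[C:8]1C#N>>C/[C:1]([CH:9]=[CH2:3])=[C:8](\C#N)[CH:5]=[CH2:10].O=[S:2]=O`

As drawn, from left to right, either reaction is a cheletropic loss of sulfur dioxide from a 2,7-dihydrothiepine 1,1-dioxide to a hexa-1,3,5-triene whose middle double bond is cis along the chain.

One group separates the two starting rings: C8 carries a methyl group in the methyl member and a cyano group in the cyano member. Each starting material is a seven-membered ring of six carbons and one sulfur, and the sulfur, S2, carries two oxygens. Going round the ring from S2, you meet the methylene carbon C3, then C9, C1, C8, C5 and the methylene carbon C10, which closes back onto S2. The ring holds two double bonds, C9-C1 and C8-C5, and C1 carries a methyl group in each member. Two bonds break, C3-S2 and C10-S2, and no new bond joins atoms that were apart. Along the carbon chain, C3-C9, C1-C8 and C5-C10 each rise to a double bond, while C9-C1 and C8-C5 each drop to a single bond. C8 keeps all its neighbours and stands off the breaking bonds: it is joined to C5, and C5 is joined to C10, one of the two carbons that lose sulfur. The products are sulfur dioxide, holding S2 and its two oxygens, and an open chain running C3, C9, C1, C8, C5, C10.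

Every barrier below is an electronic energy at B3LYP-D3(BJ)/def2-SVP; the two barriers have the same kind of zero: the reactant at its lowest located minimum; both media use one set of geometries, optimised in the gas phase; gaps of 1.0 kcal/mol or less are left uncalled. The barriers in the gas phase are 23.0 kcal/mol for the methyl member and 21.3 kcal/mol for the cyano member; the gap is 1.7 kcal/mol, and the lower barrier is the cyano member's. The methyl member's barrier stands at 24.0 kcal/mol and the cyano member's at 22.5 kcal/mol in a conductor-like polarizable continuum model of acetonitrile, a gap of 1.5 kcal/mol with the cyano member as the lower. Between the gas phase and the conductor-like model of acetonitrile the two barriers move by +1.0 kcal/mol (the methyl member) and +1.2 kcal/mol (the cyano member): the gap (the cyano member's barrier less the methyl member's) goes from -1.7 kcal/mol to -1.5 kcal/mol and so moves by 0.2 kcal/mol. For the 128 pairs counted in this class, which 92 reactions make up, the sizes of the moves have these medians: 1.2 kcal/mol for a barrier, 0.3 kcal/mol for a gap; for eight of ten gaps the move is 0.6 kcal/mol or less; counted over the 67 pairs whose gap is called in the gas phase: the same order in the conductor-like model of acetonitrile in 61, the other order in none, too close to call in 6; this pair is among those counted. As for a further pair of this class, the gap in the conductor-like model of acetonitrile is usually found within 0.6 kcal/mol of the gap in the gas phase; the barriers themselves move at least twice as far: 1.2 kcal/mol in the median against 0.3 kcal/mol; the 0.6 kcal/mol comes from the spread of the gaps' moves and says nothing of the error of the continuum model. This pair's gap moves by 0.2 kcal/mol, within the allowance of 0.6 kcal/mol; the cyano member has the lower barrier in the gas phase and in the conductor-like model of acetonitrile alike: the order holds.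

How often such an estimate holds was counted on some computed cases of the class; for further cases it may hold less often.

Outside that comparison, on the same geometries, the more reliable ωB97M-V/def2-TZVP gives gas-phase barriers of 40.3 kcal/mol for the methyl member and 37.7 kcal/mol for the cyano member.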